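Here is the problem as it is set. We are given the step `[H]/N=[CH:7]/[C:9](=O)[CH2:4]/[CH:6]=N/[H]>>[H]/N=[CH:7]/[CH:6]=N/[H].O=[C:9]=[CH2:4]` and asked two things: how high is the barrier, and where does the transition state lie between the two sides? The convention for the answer: barriers are counted from the reactant as the data set optimised it on its own; unless something else is named they are given in electronic energy, in the gas phase, at B3LYP-D3/TZVP. The RGD1 data set reports no path followed from this saddle point at a DFT level; it assigned the saddle point to this reaction with a trained classifier; the energies, at B3LYP-D3/TZVP, are the set's own, and the bond orders and charges are ours, at B3LYP-D3(BJ)/def2-SVP on the set's geometries.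

Let us read the structures. In the reactant `[H]/N=[CH:7]/[C:9](=O)[CH2:4]/[CH:6]=N/[H]` the carbonyl carbon C9 carries an imine carbon, C7, on one side and the methylene carbon C4 on the other, and C4 in turn carries the second imine carbon, C6. On the product side we have the diimine `[H]/N=[CH:7]/[CH:6]=N/[H]` and the two-carbon fragment `O=[C:9]=[CH2:4]`. So C7-C9 breaks, C6-C4 breaks, and C7-C6 forms as the new bond joining the two imine carbons. C4-C9 rises to a double bond in the drawn structures. The four reacting carbons, C7, C9, C4 and C6, make a ring of four atoms at the saddle point.

What would one say from the structures alone? The forecaster reasoned that a four-membered array should give poor orbital overlap. It reasoned that no lone pair of a heteroatom could relay the electrons through a wider ring. The forecaster, mistakenly counting both products as conjugated (only the diimine is; the other, ketene, has cumulated double bonds), thought that they should take something off the barrier, and it expected a high barrier all the same. For the geometry, the forecaster pictured C7 as bridging between C9 and C6. It expected C7 to be somewhat closer to its original partner, so that the forming bond should be slightly longer than the breaking bond to C9.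

Now we ask how high the climb is. The calculation gives an 85.2 kcal/mol barrier in electronic energy at B3LYP-D3/TZVP in the gas phase (above the reactant as the data set optimised it on its own). On the barrier: the blind forecast of 55.0 kcal/mol for the barrier in electronic energy at B3LYP-D3/TZVP in the gas phase (above the reactant as the data set optimised it on its own) was 30.2 kcal/mol too low. For the balance of the two sides the calculation gives a reaction energy of 19.9 kcal/mol in electronic energy at B3LYP-D3/TZVP in the gas phase (between the molecules of the two sides, each as the data set optimised it on its own). For the way back it gives a 65.2 kcal/mol reverse barrier in electronic energy at B3LYP-D3/TZVP in the gas phase (above the separate products, each as the data set optimised it on its own).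

Next, the geometry of the four-membered ring. The calculated saddle point shows C7-C6 at 1.94 Å and C7-C9 at 1.71 Å and C6-C4 at 2.41 Å at the transition state. On the new bond: the forecast of 2.05 Å for C7-C6 was 0.11 Å too long, which counts as a hit. On the bond from C7 to the carbonyl carbon: the forecast of 1.95 Å for C7-C9 was 0.24 Å too long.

Lengths alone do not tell us how far each bond has changed, and for that we turn to bond orders; by bond order is meant the Wiberg bond order in the IAO basis, by charge the IAO charge, at B3LYP-D3(BJ)/def2-SVP on the data set's geometries. On the two bonds at C7, the calculation says that C7-C6 has made 39% of its change in bond order at the transition state, and C7-C9 has made 36% of its change in bond order. C7-C6 and C7-C9 are about equally far along at the transition state. The remaining breaking bond is the one at the methylene carbon: C6-C4 has made 78% of its change in bond order at the transition state. In bond orders, the bond order of C6-C4 at the transition state, 0.22, is smaller than that of C7-C9, 0.62. Within the departing fragment the calculation finds a bond order of 1.38 for C4-C9 at the transition state, with a charge of -0.39 e on C4 and a charge of 0.33 e on C9.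

What remains is the position of the transition state. Over the ring, the three forming and breaking bonds have made 51% of their change in bond order on average.

In short: a barrier of 85.2 kcal/mol in electronic energy at B3LYP-D3/TZVP in the gas phase (above the reactant as the data set optimised it on its own); a central transition state.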